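What does this ring do when it loses carbon monoxide: which bond goes first, and how high is the climb?

Good question, and we can take it slowly, starting with the drawing itself: `CC(C)(C)[C:4]1=[C:3](C(F)(F)F)[O:8][C:6](=[O:9])[C:1]1=[O:7]>>CC(C)(C)[C:4]([C:3](C(F)(F)F)=[O:8])=[C:1]=[O:7].[C-:6]#[O+:9]`. Read the left side atom by atom. C4 carries a tert-butyl group and is double-bonded to C3. C3 carries a trifluoromethyl group and is also bonded to the ring oxygen, O8. O8 is bonded to C6, a carbonyl carbon whose oxygen is O9. C6 is bonded to C1, a second carbonyl carbon whose oxygen is O7, and C1 closes back to C4. Count round and you find that the reactant is a five-membered ring of four carbons and one oxygen, with its two carbonyl groups side by side.

Now look at the right side. C6 stands alone with O9 as carbon monoxide, in which C6-O9 has risen to a triple bond, so C6 is the atom to watch. It sits between O8 and C1, and two bonds must break to set it free: O8-C6 and C6-C1. The remaining atoms are then joined differently. O8-C3 rises to a double bond, which gives a ketone carbonyl beside the trifluoromethyl group. C4-C3 drops to a single bond. C1-C4 rises to a double bond, which gives the ketene unit running from C4 through C1 to O7, with the tert-butyl group still on C4. No ring is left in the organic product.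

The step drawn here, read from left to right, is a loss of carbon monoxide from a furan-2,3-dione to an alpha-oxoketene.

Before any number, hear what a forecaster expected from the drawing alone. The forecaster reasoned that a bond between two carbonyl carbons would be the weaker one. It expected O8-C6 to have partial double-bond character, and it thought O8 would hold on to C6 until its new carbonyl on C3 could form. The forecaster concluded that C6-C1 should lengthen first and further at the transition state. It expected O8-C6 to follow as the ketene and the ketone developed. The forecaster pictured a single concerted transition state, and it expected that state to lie roughly midway along the path. The forecaster expected the trifluoromethyl group and the tert-butyl group to lower the barrier, and it guessed a value for that barrier.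

Now we can walk the path from the reactant end, and two definitions come along. Barriers are counted from the minimum at the reactant end of the path; unless something else is named they are given in electronic energy, in the gas phase, at B3LYP-D3(BJ)/def2-SVP. Also, by bond order is meant the Wiberg bond order in the IAO basis, by charge the IAO charge.

Where does the transition state lie? The transition state comes at 50% of the stretch of the path in which the bonds change. Look there at the two bonds on C6. 50% into the stretch of the path in which the bonds change, the electronic energy at B3LYP-D3(BJ)/def2-SVP in the gas phase stands at 34.4 kcal/mol above the minimum at the reactant end of the path; O8-C6 is 2.10 Å long (bond order 0.21), C6-C1 is 2.06 Å long (0.37).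

How high is the climb, then? The calculation puts it at a barrier in electronic energy above the minimum at the reactant end of the path at B3LYP-D3(BJ)/def2-SVP in the gas phase that comes to 34.4 kcal/mol. Right beside it stands a barrier in electronic energy above the minimum at the reactant end of the path at ωB97M-V/def2-TZVP//B3LYP-D3(BJ)/def2-SVP in the gas phase that comes to 33.5 kcal/mol. On the height of the climb, the blind forecast of 30.0 kcal/mol for the barrier in electronic energy above the minimum at the reactant end of the path at B3LYP-D3(BJ)/def2-SVP in the gas phase came out 4.4 kcal/mol too low.

How many stages does the path have? The blind forecast that the path would run in one stage holds: the path runs in one stage.

Compare the two bonds on C6 once more at the saddle point. O8-C6 is further along than C6-C1 at the transition state. For the place of that saddle point, the blind forecast that the transition state would be central does not hold: judged by how far the bond changes have come, the transition state is late.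

Do the two bonds change together, or one after the other? To answer that, follow each bond along the path and note where it reaches the middle of its change. O8-C6 is half changed at 24% of the stretch of the path in which the bonds change, and C6-C1 is half changed at 45% of that stretch. The sequence of the two: the blind forecast that C6-C1 would change before O8-C6 along the path does not hold: along the path C6-C1 lags behind O8-C6.

Next, go over to the far side of the barrier and stay with C6 and its two old partners, O8 and C1. 97% into the stretch of the path in which the bonds change, the electronic energy at B3LYP-D3(BJ)/def2-SVP in the gas phase stands at 28.2 kcal/mol above the minimum at the reactant end of the path; O8-C6 is 2.47 Å long (bond order 0.06), C6-C1 is 2.63 Å long (0.05).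

The point at 97% of that stretch is not the path's end: its energy stands 10.4 kcal/mol above the minimum at the product end of the path. The calculation finds a 17.8 kcal/mol reaction energy in electronic energy between the minima at the two ends of the path at B3LYP-D3(BJ)/def2-SVP in the gas phase.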